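`[H]/N=[C:9](/C(=C)C)[CH2:5][CH2:6][NH2:1]`

Three bonds as drawn carry this step: C9-N1 forms, C5-C9 breaks, and C6-N1 breaks. The fourth change lies between the two carbons that are set free, where C5-C6 rises to a double bond.

What does that do to the molecule? The reactant `[H]/N=[C:9](/C(=C)C)[CH2:5][CH2:6][NH2:1]` holds an imine carbon, C9, that bears an isopropenyl group and a two-carbon chain, C5 and C6, ending in the amino nitrogen N1. The chain leaves as ethene, `[CH2:5]=[CH2:6]`, and N1 ends up bonded directly to C9 in `[H]/N=[C:9](\[NH2:1])C(=C)C`. The amino group changes its place of attachment from C6 to C9, and the two methylene groups between them are cut out.

Which atoms take part at the saddle point? They are N1, C9, C5 and C6, and at the saddle point these reacting atoms form a ring of four atoms. The imine nitrogen and the isopropenyl group on C9 keep their bonds as drawn on both sides of the arrow.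

Where do the structures come from? The saddle point and the minima on both sides of it were optimised at B3LYP-D3(BJ)/def2-SVP in the gas phase. Every other level enters as a single point on those structures. One convention is needed before any energy is named: unless something else is named, an energy here is an electronic energy at B3LYP-D3(BJ)/def2-SVP in the gas phase, and a barrier is counted from the minimum at the reactant end of the path.

How high is the barrier, and what does each of the named levels make of it? Taking one level after another, with the saddle point and the minima on both sides kept as optimised at B3LYP-D3(BJ)/def2-SVP, the barrier in electronic energy above the minimum at the reactant end of the path in the gas phase comes to 71.8 kcal/mol at B3LYP-D3(BJ)/def2-SVP, 73.2 kcal/mol at B3LYP/def2-SVP and 75.7 kcal/mol at ωB97M-V/def2-TZVP.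

What about the energy between the two ends of the path? At the geometry's own level the calculation finds a reaction energy of 8.1 kcal/mol in electronic energy between the minima at the two ends of the path at B3LYP-D3(BJ)/def2-SVP in the gas phase. With the dispersion term left out there is a reaction energy of 6.8 kcal/mol in electronic energy between the minima at the two ends of the path at B3LYP/def2-SVP//B3LYP-D3(BJ)/def2-SVP in the gas phase. The third level yields a reaction energy of 9.7 kcal/mol in electronic energy between the minima at the two ends of the path at ωB97M-V/def2-TZVP//B3LYP-D3(BJ)/def2-SVP in the gas phase.

How do the barriers stand against the one at the geometry's own level? For the dispersion term, at B3LYP-D3(BJ)/def2-SVP, in electronic energy, the D3(BJ) dispersion term lowers the barrier, counted from the minimum at the reactant end of the path, by 1.4 kcal/mol. For the remaining level, going from B3LYP-D3(BJ)/def2-SVP to ωB97M-V/def2-TZVP//B3LYP-D3(BJ)/def2-SVP, in electronic energy in the gas phase, raises the barrier, counted from the minimum at the reactant end of the path, by 4.0 kcal/mol.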